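In `FC(F)(F)[C:6]([CH:2]=[CH2:3])=[O:9].C1[CH:4]=[CH:8]1>>FC(F)(F)[C:6]1=[CH:2][CH2:3][C@@H:4]2C[C@@H:8]2[O:9]1`, which bonds between C2, C3, C4, C6, C8 and O9 have to be made and which broken?

The step drawn here, read from left to right, is a hetero-Diels-Alder reaction of a heterodiene with an alkene.

What does each molecule bring? The heterodiene is `[CH2:3]=[CH:2][C:6](=[O:9])C(F)(F)F`, a chain of four atoms running from O9 through C6 and C2 to C3. O9 is double-bonded to C6, C2 is double-bonded to C3, and a single bond joins C6 to C2. C6 carries the trifluoromethyl group, C2 one hydrogen, and C3 two hydrogens. The alkene is `[CH:8]1=[CH:4]C1`, cyclopropene: C4 and C8 share a double bond inside a three-membered ring, each bears one hydrogen, and a methylene group bridges the two.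

Which bonds are new? Two bonds form: C3-C4 joins the carbon end of the chain to one alkene carbon, and O9-C8 joins the oxygen end to the other.

What becomes of the double bonds? C3-C2, C6-O9 and C4-C8 each drop to a single bond, and C2-C6 rises to a double bond.

What is new in the product? In `FC(F)(F)[C:6]1=[CH:2][CH2:3][C@@H:4]2C[C@@H:8]2[O:9]1` a six-membered ring contains O9 and shares C4-C8 with the three-membered ring. C6 now bears the ring oxygen, the trifluoromethyl group and a double bond to C2.

B3LYP-D3(BJ)/def2-SVP for energies, geometries and harmonic frequencies alike, ideal gases at 298.15 K and 1 atm each; in this class two molecules meet at the saddle point, and barriers count from the separated molecules. The path computed for this step runs through the exo saddle point.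

A Gibbs free energy of activation adds to the electronic barrier the changes in zero-point energy, thermal enthalpy and, times minus the temperature, entropy.

For this step the calculation gives 6.1 kcal/mol in electronic energy and 19.8 kcal/mol in free energy: its correction is +13.7 kcal/mol.

Two molecules become one unit at the saddle point, so free motion turns into vibration: the entropy term alone comes to +13.1 kcal/mol.

In the 153 steps counted for this class the median correction is +14.6 kcal/mol, four in five from +13.8 kcal/mol to +15.5 kcal/mol; this step's correction lies under that range.

With only the electronic barrier of a further step in hand: add 14.6 kcal/mol, keep 0.9 kcal/mol as margin; at least four of five counted steps lay inside.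

For this step the sum is 20.7 kcal/mol, the computed barrier 19.8 kcal/mol: a gap of 0.9 kcal/mol, inside the margin; the margin is the longer of that range's two sides from the median, so a step beyond the end nearer the median can still lie inside it.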